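The drawn reaction is `O[C@H]1C[C@H](n2c(=O)nc(cc2)N)S[C@@]1(CO)[C:7]#[CH:6].C1(CCCCC1)[N:1]=[N+:4]=[N-:9]>>[n:1]1([c:7]([cH:6][n:9][n:4]1)[C@]1(CO)S[C@H](C[C@@H]1O)n1ccc(N)nc1=O)C1CCCCC1`. On the left stands the substrate, built on a five-membered ring of four carbons and one sulfur. The ring carbon bonded to sulfur on one side carries a six-membered base through a ring nitrogen, and that base bears an amino group and a carbonyl group. Around the ring from this carbon come a methylene group, a carbon with a hydroxyl group, and a carbon with no hydrogen that closes the ring to sulfur. This last carbon carries a hydroxymethyl group and the alkyne. In the alkyne, C7 is the carbon bonded to the ring, and C6 is the terminal carbon with its hydrogen. The partner is the cyclohexyl azide, in which N1 is bonded to the cyclohexane ring, N4 is the central nitrogen and N9 is the terminal one. On the right, C6-N9 forms and C7-N1 forms. In the product, C7 carries the sulfur ring and N1 carries the cyclohexyl group, and these two atoms are bonded to each other. Read left to right, the step is a cycloaddition of an azide to a terminal alkyne that gives the 1,5-triazole.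

What can be reasoned from these structures? The forecaster was given the structures, the changing bonds, the method and what was asked, but no number. The forecaster reasoned that neither partner was strongly activated. It reasoned that bending the azide and the alkyne out of their linear shapes should supply the main share of the barrier. It expected further cost from bringing the quaternary ring carbon next to C7 close to the nitrogen bearing the cyclohexyl group. It judged that contacts of the azide with the hydroxyl groups or the base might stabilise the reactants. It reasoned that some of this stabilisation would be lost at the saddle point. Hence the forecaster expected a barrier slightly above that of simple models. The forecaster reasoned that the terminal C6 could approach N9 without hindrance. It expected that contact to be the shorter one at the saddle point. It expected repulsion between the quaternary carbon and the cyclohexyl ring to keep C7-N1 the longer.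

Now to the calculation. The neural network potential OrbMol v2 provided coordinates and energies. The potential aims to copy ωB97M-V/def2-TZVPD. Geometries and energies both include a correction from a small network trained on like steps at the potential's target DFT level. The zero is the complex of both partners, in gas-phase electronic energy. The calculation returns a barrier that comes to 26.3 kcal/mol. The blind guess of 24.0 kcal/mol for the barrier lay 2.3 kcal/mol too low. For the step as a whole, it gives a reaction energy of -67.2 kcal/mol, between the minima at either end. The triazole ring of the product has C6-N9 at 1.35 Å at the path's end and C7-N1 measuring 1.36 Å at the product end. The start is one located arrangement of the partners, in one conformer, which need not be the lowest.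

GFN2-xTB gave charges and Wiberg bond orders. The saddle point carries a bond order of 0.33 for C6-N9 at the saddle point and a bond order of 0.21 for C7-N1. Beside these stand a bond order of 2.54 for C6-C7 and a bond order of 2.04 for N4-N9. For the bond at the terminal carbon, the optimised structure has C6-N9 measuring 2.01 Å in the transition structure. The guess of 2.08 Å for C6-N9 turned out 0.07 Å too long. The bond at the internal carbon appears with C7-N1 of length 2.30 Å in the transition state. The guess of 2.24 Å for C7-N1 ended up 0.06 Å too short. A hydrogen bond that is not drawn joins a hydroxyl hydrogen of the substrate to N1 at the start and at the transition state.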